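The bonds to be made and broken can be read from the reaction as drawn, `Clc1cccc(-c2cc[c:5]([N+:2]#[C-:1])cc2)c1>>Clc1cccc(-c2cc[c:5]([C:1]#[N:2])cc2)c1`: C5-C1 forms and C5-N2 breaks. One bond forms and one breaks, and both are bonds at the same ring carbon, C5. On the left C5 carries N2, and N2 carries C1, so the three labelled atoms run C5, N2, C1 and the group is an isocyano group, with a formal positive charge on N2 and a formal negative charge on C1. On the right the atoms run C5, C1, N2, and the group is a cyano group, with no formal charge on either atom. The two atoms of the group are joined by a triple bond in both drawings, and that bond is absent from the list of changes: the group remains one unit and is attached to the ring through its other end.

Everything else is a spectator as drawn. C5 belongs to a six-membered ring of carbons, and the ring carbon para to C5 bears a second six-membered ring, which carries a chlorine atom meta to the bond between the two rings. The chlorine, both rings and the bond that links them appear unchanged on both sides of the arrow. No atom enters or leaves, so reactant and product are isomers and the whole change takes place within one molecule. Read from the drawings alone, the step is a question of connectivity: a carbon and a nitrogen trade places on the ring. What the drawings leave open is the height of the saddle point between these two structures, and that is a matter for computation.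

No structure was relaxed in a solvent: each number there rests on single points at the gas-phase geometries and is set against the gas phase; energies are electronic, at B3LYP-D3(BJ)/def2-SVP, the barrier counted from the minimum at the reactant end of the path; 0.5 kcal/mol or less counts as about the same. For this step the calculation gives a barrier of 42.0 kcal/mol in the gas phase. Acetonitrile raises the barrier by 0.2 kcal/mol in the conductor-like model and lowers it by 0.6 kcal/mol in SMD: the first counts as about the same as in the gas phase. Toluene raises the barrier by 0.2 kcal/mol in the conductor-like model and lowers it by 0.3 kcal/mol in SMD: both count as about the same as in the gas phase. Between the two solvents in the conductor-like model the barrier differs by 0.0 kcal/mol, which counts as about the same. By charge is meant the IAO charge. The labelled atoms are C5, the ring carbon, N2, the nitrogen of the isocyano group, and C1, the terminal carbon of that group, and the bonds that change at them are C5-C1, which forms, and C5-N2, which breaks. At the transition state the labelled atoms bear about as much charge, signs aside, as at the reactant end of the path. In every 100 steps computed alike whose labelled atoms bear about as much charge, signs aside, at the transition state, acetonitrile in the conductor-like model lowers the barrier in 51, raises it in 16 and leaves it about the same in 33: this step belongs to the 33 with about the same barrier; in SMD acetonitrile lowers this step's barrier.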